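`C[CH:6]([N:7]=O)[O:2][C:3](N)=O`

Study notes, one step. Around the reacting atoms as drawn: C6 bears a methyl group, a hydrogen, the nitroso nitrogen N7 and the ester oxygen O2; O2 links it to C3, the carbonyl carbon of a carbamate group, and C3 also bears an amino group. N7 carries a double bond to its own oxygen, which has no label. The step as drawn: `C[CH:6]([N:7]=O)[O:2][C:3](N)=O>>C[CH:6]=[O:2].N[C:3](=O)[N:7]=O`.

A class here gathers steps in which the same bonds change; in this step a carbon-nitrogen bond forms, a carbon-nitrogen bond breaks, a carbon-oxygen bond breaks and a carbon-oxygen single bond becomes a double bond; its fellow members are steps that start from one molecule, from two public data sets, recomputed here. The sorting looks at the changing bonds and at which of them share an atom, at nothing beyond in the molecule; the members hold up to 10 non-hydrogen atoms.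

The reactant is a single molecule, and two molecules leave the step. N7 changes its carbon partner from C6 to C3: C6-N7 breaks and the new bond C3-N7 forms. O2 parts from the carbonyl carbon as C3-O2 breaks, and it stays on C6, where C6-O2 rises to a double bond. At the saddle point the reacting atoms C3, O2, C6 and N7 form a ring of four atoms. What comes out at C6 is acetaldehyde, with O2 as its carbonyl oxygen. C3 comes out as the carbonyl carbon of the second product, now bearing the nitroso nitrogen N7 beside its amino group.

On geometries from B3LYP-D3(BJ)/def2-SVP throughout: electronic energies in the gas phase, with barriers from the minimum at the reactant end of the path. The barrier of this step: 53.6 kcal/mol at M06-2X/def2-TZVP; 51.4 kcal/mol at ωB97M-V/def2-TZVP; the move, -2.2 kcal/mol. That move has a median of -2.5 kcal/mol in its class (128 steps computed alike) and runs from -3.8 kcal/mol to -1.5 kcal/mol in eight of ten: this step lies inside that span. The barrier at ωB97M-V/def2-TZVP of a next step computed alike is estimated by its barrier at M06-2X/def2-TZVP with the class's median added, give or take 1.3 kcal/mol: in the class itself that held for eight of ten or more of the steps. This step's own barriers, 53.6 kcal/mol at M06-2X/def2-TZVP and 51.4 kcal/mol at ωB97M-V/def2-TZVP, differ by 2.2 kcal/mol; the class's median added gives a sum of 51.1 kcal/mol, 0.3 kcal/mol away: within the allowance. This step belongs to the 128 steps counted.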